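The bonds to be made and broken in `c1cncc([C@H:3]2[CH:5]=[CH:2][O:4]2)c1>>c1cncc(/[CH:3]=[CH:5]\[CH:2]=[O:4])c1` all lie among four labelled atoms: C2, C3, C5 and O4. One sigma bond breaks, O4-C3, and no bond forms between two atoms that stand apart in the reactant. The other three changes fall on bonds that are already there.

As drawn, from left to right, this step is a four-electron ring opening of a 2H-oxete.

What is the reactant? It is a ring of four atoms, drawn as `c1cncc([C@H:3]2[CH:5]=[CH:2][O:4]2)c1`. O4 is bonded to both C2 and C3, C3 is bonded to C5, and C5 and C2 share the ring's one double bond. Each ring atom is thus held by two ring bonds, and O4 carries nothing else.

What is the product? It is an open chain, drawn as `c1cncc(/[CH:3]=[CH:5]\[CH:2]=[O:4])c1`. The atoms now run in the order C3, C5, C2, O4, with O4 at the end of the chain as the oxygen of an aldehyde. C3 and O4 have no bond between them.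

What becomes of the three bonds that stay? O4-C2 rises to a double bond, which makes the aldehyde group. C5-C3 rises to a double bond. C2-C5 drops to a single bond. Among the four atoms, the reactant has five bonding electron pairs and the product has five as well.

What sits on the reacting atoms? C3 bears one hydrogen and a pyridine ring, joined through the ring carbon two bonds from the ring nitrogen. C5 and C2 each bear one hydrogen and no other group. The pyridine ring is therefore the one substituent on the reacting atoms, and it stands on a carbon of the bond that breaks.

What happens to the stereochemistry as drawn? C3 is a stereocentre in the reactant, with four different groups around it. In the product C3 is a carbon of a double bond, and the molecule has no stereocentre. Across C5-C3 the product is drawn cis, with the pyridine ring and C2 on the same side.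

A bond's progress is the share made of its change in Wiberg bond order from end to end of the path; the energies, electronic, in the gas phase, at B3LYP-D3(BJ)/def2-SVP, count from the minimum at the reactant end of the path. This step's barrier is 24.3 kcal/mol and its reaction energy -31.0 kcal/mol. The saddle point has O4-C3 at 2.07 Å (bond order 0.44).

The 209 steps of its class, computed alike, have a median of 48% for how far the breaking bond has come at the saddle point, and eight of ten lie between 45% and 57%; here it is 56%: this step lies at the upper edge of that span, within a point of its end. Cut in two at their median reaction energy, -27.6 kcal/mol, these steps part so: the more downhill half has its saddle points at a median of 48%, the other half at 50%: 2 points apart, the more downhill half the less far along, but step by step the tie is weak (a correlation of +0.23 between reaction energy and progress; under +0.50): in this class the two halves do not part clearly; this step is of the more downhill half. Beside two other classes computed alike, from the most downhill on, each with its median reaction energy and the median of how far the bonds have come at its saddle points: a retro-Diels-Alder loss of dinitrogen from a 3,6-dihydropyridazine to a diene, 274 steps: -31.5 kcal/mol, 38%; this step's class, 209 steps: -27.6 kcal/mol, 48%; a [1,5]-sigmatropic hydrogen shift, 508 steps: -3.4 kcal/mol, 49%. In this step's class the bonds have come within 9 points of the class's median in eight of ten or more of the steps: so much to allow for on a next step of the class. On the same geometries the more reliable ωB97M-V/def2-TZVP gives this step a barrier of 29.5 kcal/mol and a reaction energy of -22.9 kcal/mol. At ωB97M-V/def2-TZVP the median reaction energy for this step's class would be about -24 kcal/mol in place of -27.6 kcal/mol.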